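In `CC(=O)N[c:8]1o[cH:4][cH:3][cH:7]1.C[C:2](C(=O)C(F)(F)F)=[CH2:1]>>CC(=O)N[C@:8]12O[C@H:4]([CH:3]=[CH:7]1)[C@@:2](C)(C(=O)C(F)(F)F)[CH2:1]2`, C8 of the five-membered ring carries the acetylamino group and is bonded to the ring oxygen, and C4, on the other side of that oxygen, carries a hydrogen. In the second molecule, C2 carries a methyl group and the trifluoroacetyl group, and C1 is a methylene end. As drawn, from left to right, this step is a Diels-Alder reaction. C8-C1 and C4-C2 form in this step; C1-C2, C8-C7 and C3-C4 each drop to a single bond, and C7-C3 rises to a double bond. In the product the ring oxygen bridges C8 and C4. The saddle point treated here is exo, with the trifluoroacetyl group as the reference group.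

How high is the barrier of this step, and how far does that number depend on the kind of energy quoted and on the point from which it is counted? Here the level is ωB97M-V/def2-TZVP//B3LYP-D3(BJ)/def2-SVP in the gas phase, energies are told in electronic energy and a barrier is measured from the separated molecules, save where something else is named. On that footing the step has a barrier of 16.8 kcal/mol above the separated molecules, in electronic energy at ωB97M-V/def2-TZVP//B3LYP-D3(BJ)/def2-SVP in the gas phase.

Zero-point energy enters next, and the step then has a barrier of 18.0 kcal/mol above the separated molecules, in electronic energy with zero-point energy at ωB97M-V/def2-TZVP//B3LYP-D3(BJ)/def2-SVP in the gas phase. At B3LYP-D3(BJ)/def2-SVP in the gas phase, electronic energy with zero-point energy in place of electronic energy raises the barrier, counted from the separated molecules, by 1.2 kcal/mol. The enthalpy of activation is the difference in enthalpy between the transition state and its starting point, which takes in the zero-point energy and the thermal energy of the molecules along with the pressure-volume term. This kind of energy places the step at a barrier of 17.4 kcal/mol above the separated molecules, in enthalpy at ωB97M-V/def2-TZVP//B3LYP-D3(BJ)/def2-SVP in the gas phase. At B3LYP-D3(BJ)/def2-SVP in the gas phase, enthalpy in place of electronic energy moves the barrier, counted from the separated molecules, by 0.6 kcal/mol: the two values count as about the same. Free energy comes next, with a barrier of 32.2 kcal/mol above the separated molecules, in free energy (harmonic, 1 atm) at ωB97M-V/def2-TZVP//B3LYP-D3(BJ)/def2-SVP in the gas phase. At B3LYP-D3(BJ)/def2-SVP in the gas phase, free energy (harmonic, 1 atm) in place of electronic energy raises the barrier, counted from the separated molecules, by 15.4 kcal/mol. A different treatment of the low modes leads to a barrier of 32.9 kcal/mol above the separated molecules, in free energy (low modes after Grimme, 1 atm) at ωB97M-V/def2-TZVP//B3LYP-D3(BJ)/def2-SVP in the gas phase. The remaining setting is the standard state, and there the step has a barrier of 31.0 kcal/mol above the separated molecules, in free energy (low modes after Grimme, 1 M) at ωB97M-V/def2-TZVP//B3LYP-D3(BJ)/def2-SVP in the gas phase. The harmonic treatment at that standard state has a barrier of 30.3 kcal/mol above the separated molecules, in free energy (harmonic, 1 M) at ωB97M-V/def2-TZVP//B3LYP-D3(BJ)/def2-SVP in the gas phase.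

From where is the barrier counted? The two partners also form a complex, the minimum at the reactant end of the path, and the count can begin there. From that complex the step shows a barrier of 23.9 kcal/mol above the complex of the two partners, in electronic energy at ωB97M-V/def2-TZVP//B3LYP-D3(BJ)/def2-SVP in the gas phase. In free energy the same zero gives a barrier of 25.6 kcal/mol above the complex of the two partners, in free energy (low modes after Grimme, 1 M) at ωB97M-V/def2-TZVP//B3LYP-D3(BJ)/def2-SVP in the gas phase. The distance between the two zeros is a number of its own. Counted from the complex of the two partners the barrier in electronic energy at B3LYP-D3(BJ)/def2-SVP in the gas phase is 10.4 kcal/mol higher than counted from the separated molecules. Keep basis-set superposition in mind: with a double-zeta basis, partners that sit close use each other's basis functions, so the complex and the saddle point both come out a few kcal/mol too low relative to the separated molecules.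

Where does the step lead? The step shows a reaction energy of -5.8 kcal/mol between the minima at the two ends of the path, in electronic energy at ωB97M-V/def2-TZVP//B3LYP-D3(BJ)/def2-SVP in the gas phase. The same path also shows a reaction energy of 3.3 kcal/mol between the minima at the two ends of the path, in electronic energy at B3LYP-D3(BJ)/def2-SVP in the gas phase.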